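Let us put the reaction on the board and read the groups off it: `CC(=O)/[CH:9]=[N+:8](/C)[O-:5].C1CC1[CH:2]=[CH2:7]>>CC(=O)[C@H:9]1[N:8](C)[O:5][CH2:7][C@H:2]1C1CC1`. The dipole `CC(=O)/[CH:9]=[N+:8](/C)[O-:5]` carries an acetyl group on C9 and a methyl group on N8, with a formal positive charge on N8 and a formal negative charge on O5. Its partner in the cyclopropyl member is `C1CC1[CH:2]=[CH2:7]`, with the cyclopropyl group on C2 and two hydrogens on C7. In the allyl member the partner is `C=CC[CH:2]=[CH2:7]`: the dipole stays as drawn, C7 stays a methylene end, and C2 carries an allyl group in place of the cyclopropyl group. So the one change sits directly on a reacting atom, C2, which gains a new bond to C9. The other new bond, O5-C7, forms at the methylene end. C9-N8 drops to a single bond, and C2-C7 drops to a single bond.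

What does this swap on C2 do to the barrier? And what happens at the transition state to C9-C2, the bond at the changed carbon, and to O5-C7, at the methylene end?

Unless something else is named, barriers are counted from the separated molecules and given in electronic energy, in the gas phase, at ωB97M-V/def2-TZVP//B3LYP-D3(BJ)/def2-SVP. Now the swap on C2: going from the cyclopropyl member to the allyl member lowers the barrier in electronic energy above the separated molecules at ωB97M-V/def2-TZVP//B3LYP-D3(BJ)/def2-SVP in the gas phase by 1.2 kcal/mol, from 15.5 kcal/mol to 14.3 kcal/mol.

We turn to the two saddle points. The optimised transition state of the cyclopropyl member is exo, with the acetyl carbonyl group s-trans to the C9-N8 bond. That of the allyl member is exo, with the acetyl carbonyl group again s-trans. The changed group stands on C2. The bond to look at next is C9-C2, then O5-C7. By bond order is meant the Wiberg bond order in the IAO basis, at B3LYP-D3(BJ)/def2-SVP. Setting the members side by side, the two members are about the same in the C9-C2 distance, the O5-C7 distance, the share of its change in bond order that C9-C2 has made and the share of its change in bond order that O5-C7 has made, all at the transition state.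

Which of the two new bonds has come further inside each member? At the transition state of the cyclopropyl member, O5-C7 and C9-C2 are about equally far along, and O5-C7 and C9-C2 are about equally far along at the transition state of the allyl member. Where on the path do these saddle points stand? The transition state is central in both members.

Where does the step end? The reaction energy in electronic energy between the separate, relaxed molecules of the two sides at ωB97M-V/def2-TZVP//B3LYP-D3(BJ)/def2-SVP in the gas phase for the cyclopropyl member, -30.8 kcal/mol, and that for the allyl member, -31.5 kcal/mol, are about the same.

What do the two barriers look like with the method behind the optimised geometries? The barrier in electronic energy above the separated molecules at B3LYP-D3(BJ)/def2-SVP in the gas phase for the cyclopropyl member, 10.9 kcal/mol, is higher than that for the allyl member, 9.6 kcal/mol.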